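As drawn, the case is `O(c1ccc(-c2[c:5](c(c(=O)[nH]c2)C([C@H]2[C@@H]([C@@H]3[C@@H](C(=C2)C)CC[C@@H](C3)C)/C=C/C)=O)[O-:7])cc1)C.C[CH2:8][Br:9]>>c1c(-c2c[nH]c(=O)c(C([C@H]3[C@@H]([C@@H]4[C@@H](C(C)=C3)CC[C@@H](C4)C)/C=C/C)=O)[c:5]2[O:7][CH2:8]C)ccc(c1)OC.[Br-:9]`. In the substrate, O7 is the anionic oxygen and sits on C5, a ring carbon. One ring neighbour of C5 bears a methoxyphenyl group. The other bears an acyl group, whose carbonyl carbon ties the ring to a fused pair of carbon rings carrying a propenyl group and two methyl groups. Further round the same ring stand a second carbonyl group and a nitrogen with its hydrogen. In the bromoethane, C8 is a methylene carbon that holds Br9, a methyl group and two hydrogens. The change drawn is a substitution of halide by an aryloxide.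

Reading the two sides against each other, O7-C8 forms and C8-Br9 breaks. On the product side O7 is a neutral oxygen bonded to C5 and C8, and Br9 stands alone as bromide. The acyl group, the methoxyphenyl group and the fused rings are drawn the same on both sides.

What the drawing leaves open can be put as questions. How long are O7-C8 and C8-Br9 at the saddle? How much bonding do those two contacts carry there? Does C5-O7, drawn as a single bond on both sides, show anything at that structure? Which partner gives electrons, and which receives them? How high does the barrier lie, and where does the step finish?

Take the lengths. The optimised reactant has C8-Br9 of length 1.98 Å at the path's reactant end. The saddle point shows lengths of 2.02 Å for O7-C8 and 2.55 Å for C8-Br9 in the transition state. The product, for its part, has O7-C8 of length 1.46 Å at the path's product end.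

On the matter of bonding, GFN2-xTB gave charges and Wiberg bond orders. The transition state has O7-C8 with a bond order of 0.34 at the saddle point and C8-Br9 with a bond order of 0.46. The oxygen's bond to the ring deserves its own look: the same structure has C5-O7 with a bond order of 1.37.

As for the flow of electrons, the substrate has given up charge at the transition state, and the bromoethane has taken up charge at the saddle point.

That leaves the energies. The energies and structures were produced by the neural network potential OrbMol v2. For these numbers, gas-phase free energy (1 atm, 298 K, low modes after Grimme) is meant, measured from the isolated molecules, unless noted. The step faces a 21.4 kcal/mol barrier. The overall balance of the step is a 9.7 kcal/mol reaction energy, between the isolated, relaxed molecules of the two sides. A single starting conformer stands behind the barrier. The potential imitates ωB97M-V with def2-TZVPD. The uphill reaction energy belongs to the gas phase, where nothing solvates the small halide ion; in a polar solvent such an alkylation as a rule runs downhill.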